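In `c1coc([C@H:7]([C:5]#[CH:3])[O:1][CH:8]=[CH2:4])n1>>c1coc([CH:7]=[C:5]=[CH:3][CH2:4][CH:8]=[O:1])n1`, the carbon C7 carries four things: a hydrogen, the oxygen O1, an alkyne through C5, and an oxazole ring through the ring carbon that lies between the ring oxygen and the ring nitrogen. The step drawn here, read from left to right, is a propargyl Claisen-type [3,3]-sigmatropic rearrangement to an allene. The alkyne is terminal: C5 is bonded to C7, and C3 at the open end bears a hydrogen. O1 links C7 to a vinyl group, in which C8 bears a hydrogen and C4 is the methylene end. The reactant `[CH:3]#[C:5][C@H:7]([O:1][CH:8]=[CH2:4])c1ncco1` is a vinyl ether with the alkyne-bearing carbon C7 on its oxygen. The oxazole ring is five-membered, and none of its atoms is among those whose bonds change; it stays on C7 throughout. In the reactant, six atoms make up an open chain, C3, C5, C7, O1, C8, C4, with C3 and C4 at its ends. C4-C3 forms as the new carbon-carbon bond, and O1-C7 breaks. C8-O1 rises to a double bond, C4-C8 drops to a single bond, C7-C5 rises to a double bond, and the triple bond C5-C3 becomes a double bond. At the saddle point, the reacting atoms form a ring of six atoms. The product `[O:1]=[CH:8][CH2:4][CH:3]=[C:5]=[CH:7]c1ncco1` has an allene made of C7, C5 and C3, with the oxazole ring and a hydrogen on C7. C4 is now a methylene group between the allene and an aldehyde, whose carbon C8 bears O1 as its carbonyl oxygen. On geometries from B3LYP-D3(BJ)/def2-SVP throughout: electronic energies in the gas phase, with barriers from the reactant at its lowest located minimum. The barrier of this step: 25.0 kcal/mol at B3LYP/def2-SVP; 23.7 kcal/mol at B3LYP-D3(BJ)/def2-SVP; the move, -1.3 kcal/mol. Of its class 112 steps are computed alike: for them that move has a median of -2.3 kcal/mol, and eight of ten lie between -3.9 kcal/mol and -1.1 kcal/mol: this step lies inside that span. What to allow for on a next step of this class computed alike: 1.6 kcal/mol around the barrier at B3LYP/def2-SVP with the class's median added, as in eight of ten or more of these steps. For this step too the sum came within the allowance: 22.7 kcal/mol, 1.0 kcal/mol from its barrier at B3LYP-D3(BJ)/def2-SVP; without the median added the miss is 1.3 kcal/mol; this step is itself among the 112 steps counted.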